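What happens, atom by atom, in this step of a nitrile imine?

Let us start with the groups at the reacting atoms, in the step as drawn: `C[C:10]([CH3:1])=[C:8](C)[N-:9][N+:7]#[C:5]c1ccc(F)cc1>>C[C:10](=[CH2:1])/[C:8](C)=[N:9]\[N:7]=[CH:5]\c1ccc(F)cc1`. C1 is a methyl carbon on C10, and H1 is one of its three hydrogens. C5, the other reacting atom, bears a phenyl ring with fluorine para to it and has no hydrogen. The step drawn here, read from left to right, is a [1,6] shift of hydrogen from a methyl group, cis to the dipole on the far carbon of the vinyl group, to the nitrile carbon of an N-vinyl nitrile imine, giving an azine. This shift is one of two rival steps of this nitrile imine, and this calculation does not show it to beat the other, ring closure to a 4H-pyrazole.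

The reactant, `C[C:10]([CH3:1])=[C:8](C)[N-:9][N+:7]#[C:5]c1ccc(F)cc1`, is the nitrile imine. Its C5 is triple-bonded to N7, which carries the formal positive charge, and the neighbouring N9 carries the formal negative charge. N9 sits on the vinyl carbon C8, which bears a methyl group of its own and is double-bonded to C10. C10 bears two methyl groups, and C1 is one of them. The product, `[CH2:1]=[C:10](C)/[C:8](C)=[N:9]\[N:7]=[CH:5]\c1ccc(F)cc1`, is the azine, and it has no formal charges. The new bond is H1-C5 and the bond gone is H1-C1: H1 passes from C1 to C5, where it stands beside the aryl ring. C1-C10 rises to a double bond, with C1 as a methylene end. C10-C8 drops to a single bond. C8-N9 rises to a double bond. N7-C5 drops from a triple bond to a double bond.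

Both levels are run on one set of geometries, from B3LYP-D3(BJ)/def2-SVP; the energies are electronic, in the gas phase; by reaction energy is meant the difference between the reactant and the product, each at its lowest located minimum. The reaction energy of this step is -25.4 kcal/mol at M06-2X/def2-TZVP, -30.4 kcal/mol at ωB97M-V/def2-TZVP: a shift of -5.0 kcal/mol. Among the 99 steps counted for this class, the median shift is -3.7 kcal/mol and eight of ten fall between -5.1 kcal/mol and -2.9 kcal/mol; this step is among those counted and lies inside that span. For a further step in this class, its reaction energy at M06-2X/def2-TZVP less 3.7 kcal/mol stands for the one at ωB97M-V/def2-TZVP, usually to within 1.4 kcal/mol, that span's farthest reach from its median; the margin is on the shift between the two levels alone, not on how accurate either level is. Worked on this step, -25.4 kcal/mol less 3.7 kcal/mol makes -29.1 kcal/mol, against -30.4 kcal/mol at ωB97M-V/def2-TZVP, a gap of 1.3 kcal/mol, inside the margin; taken over unchanged, the value at M06-2X/def2-TZVP would lie 5.0 kcal/mol from the one at ωB97M-V/def2-TZVP.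

How often such an estimate holds was counted on some computed cases of the class; for further cases it may hold less often.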